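Let us take this slowly and read the board one atom at a time. Here is the reaction as drawn: `C[CH:9]=[N+:4]=[N-:2].CCS[CH:3]=[CH2:8]>>CCS[C@@H:3]1[C@@H:9](C)[N:4]=[N:2][CH2:8]1`. In the diazo compound, C9 carries a methyl group and one hydrogen, and it is joined to N4, the central nitrogen, with N2 at the terminus. Formally, N4 bears the plus charge and N2 the minus charge. N2 carries no substituent at all. In the alkene, C3 carries one hydrogen and the ethylthio group, attached through its sulfur, while C8 is the methylene end of the double bond.

On the right the two molecules have become one, with a ring of five atoms. Walking round it, we meet C3 with its ethylthio group, C9 with its methyl group, then N4, then N2, and then C8, which is bonded to C3. The two substituted carbons, C9 and C3, are now neighbours, and the methylene carbon C8 sits on N2. The formal charges on N4 and N2 are gone from the drawing. So two new bonds are needed: C9-C3 forms and N2-C8 forms. C3-C8 drops to a single bond, and C9-N4 drops to a single bond.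

As drawn, from left to right, this step is a 1,3-dipolar cycloaddition of a diazo compound to an alkene.

A word on language: by bond order is meant the Wiberg bond order in the IAO basis. Three things stay open for us: where the transition state lies along the path, how high it stands, and how far the two forming bonds have come when we reach it. To walk the path we need energies, and the level is B3LYP-D3(BJ)/def2-SVP in the gas phase, the energies are given in electronic energy and a barrier is counted from the complex of the two partners, unless something else is named.

Our eyes go to the two gaps, C9 to C3 and N2 to C8. In the calculation, at 3% of the stretch of the path in which the bonds change, the electronic energy at B3LYP-D3(BJ)/def2-SVP in the gas phase is 6.6 kcal/mol above the complex of the two partners, with C9-C3 at 2.72 Å (bond order 0.06), N2-C8 at 2.67 Å (0.06).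

Where does the transition state lie? On the computed path, the transition state lies at 43% of the stretch of the path in which the bonds change.

How high does it stand? The climb comes out as a 15.1 kcal/mol barrier above the complex of the two partners, in electronic energy at B3LYP-D3(BJ)/def2-SVP in the gas phase. Beside it stands a 16.3 kcal/mol barrier above the complex of the two partners, in electronic energy at ωB97M-V/def2-TZVP//B3LYP-D3(BJ)/def2-SVP in the gas phase.

How far have the two forming bonds come at that saddle point? The two forming bonds have made 33% of their change in bond order at the transition state, on average: by that measure (under 40% early, over 60% late) it is early; where it lies on the way, in per cent of the stretch, is another measure. Along the path the bonds change in one stage.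

Now we look again at C9 and C3, and at N2 and C8. Here the calculation finds that at 97% of the stretch of the path in which the bonds change, the electronic energy at B3LYP-D3(BJ)/def2-SVP in the gas phase is 20.4 kcal/mol below the complex of the two partners, with C9-C3 at 1.62 Å (bond order 0.94), N2-C8 at 1.67 Å (0.89). The path goes on beyond the point at 97% of that stretch: the energy there is still 8.6 kcal/mol above the minimum at the product end of the path. The calculation gives a -29.0 kcal/mol reaction energy between the minima at the two ends of the path, in electronic energy at B3LYP-D3(BJ)/def2-SVP in the gas phase. On the same geometries the more reliable ωB97M-V/def2-TZVP gives this step a reaction energy of -36.8 kcal/mol.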